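`O/[CH:6]=[CH:8]/[C:3](=[O:7])[OH:9]`

Question: what does replacing the hydrogen on C8 by a hydroxy group do to the barrier of this hydroxyl shift, and what differs at the transition state?

Read the structures as drawn. In `O/[CH:6]=[CH:8]/[C:3](=[O:7])[OH:9]` the acid carbon C3 bears the carbonyl oxygen O7 and the hydroxyl oxygen O9, and C8 links C3 to the enol carbon C6, which carries a hydroxy group of its own. The product is `O[CH:6]([OH:9])[CH:8]=[C:3]=[O:7]`. C6-O9 forms, and C3-O9 breaks. At the transition state C3, C8, C6 and O9 make up a four-membered ring, with O7 outside it. The second member, `O/[CH:6]=[C:8](\O)[C:3](=[O:7])[OH:9]`, has a hydroxy group on C8. C8 keeps the same partner atoms throughout, and it sits next to both carbons between which O9 moves.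

The forecaster pictured O9 as partly anionic and the three-carbon unit as partly cationic at the transition state. It reasoned that a hydroxy group on the middle carbon could donate nothing useful there, and that its inductive pull would destabilise the transition state. The forecaster thought that the same group would stabilise the starting material through conjugation with the acid carbonyl (a mistaken premise, as a hydroxy group on C8 donates towards C6 and is only cross-conjugated with that carbonyl). A contact between the hydroxy hydrogen and O9 might offset part of this, so the forecaster expected the hydrogen member to have the lower barrier by a limited margin.

The convention for the energies: barriers are counted from the minimum at the reactant end of the path; unless something else is named they are given in electronic energy, in the gas phase, at ωB97M-V/def2-TZVP//B3LYP-D3(BJ)/def2-SVP. On the order of the two members, the blind forecast that the hydrogen member would have the lower barrier holds: the barrier in electronic energy above the minimum at the reactant end of the path at ωB97M-V/def2-TZVP//B3LYP-D3(BJ)/def2-SVP in the gas phase for the hydroxy member, 65.3 kcal/mol, is higher than that for the hydrogen member, 56.8 kcal/mol. As to the size of the difference, the blind forecast of 2.0 kcal/mol for the gap by which the hydrogen member would lie below the other, both barriers taken in electronic energy above the minimum at the reactant end of the path at ωB97M-V/def2-TZVP//B3LYP-D3(BJ)/def2-SVP in the gas phase, came out 6.5 kcal/mol too small. Set side by side, the barrier in electronic energy above the minimum at the reactant end of the path at ωB97M-V/def2-TZVP//B3LYP-D3(BJ)/def2-SVP in the gas phase of the hydroxy member lies 8.5 kcal/mol above that of the hydrogen member.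

Now the two transition states, beginning with the bonds to O9. In the optimised saddle point C3-O9 at the transition state of the hydrogen member, 1.67 Å, is shorter than C6-O9, 1.84 Å. With the hydroxy group in place, C3-O9 at the transition state of the hydroxy member, 1.66 Å, is shorter than C6-O9, 1.84 Å. Across the pair, the two members are about the same in the C6-O9 distance, the C3-O9 distance and the charge on O9, all at the transition state, and the transition state is central in both members.

For the charges, bond orders are Wiberg bond orders in the IAO basis and charges are IAO charges, at B3LYP-D3(BJ)/def2-SVP. The two ring carbons beside C8 come next. At the carbon that receives O9, the charge on C6 at the transition state of the hydroxy member, 0.26 e, is more negative than that at the transition state of the hydrogen member, 0.29 e. At the acid carbon, the charge on C3 at the transition state of the hydrogen member, 0.46 e, is more positive than that at the transition state of the hydroxy member, 0.41 e. For the end of the step the calculation finds that the reaction energy in electronic energy between the minima at the two ends of the path at ωB97M-V/def2-TZVP//B3LYP-D3(BJ)/def2-SVP in the gas phase for the hydrogen member, 25.0 kcal/mol, is lower than that for the hydroxy member, 34.7 kcal/mol.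

Which charge at the transition state goes with the barrier in this pair?

In this pair the lower barrier in electronic energy above the minimum at the reactant end of the path at ωB97M-V/def2-TZVP//B3LYP-D3(BJ)/def2-SVP in the gas phase goes with the more positive charge on C3 at the transition state.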